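Let me read `[H]/N=[CH:7]/C[CH3:9]` as drawn. C7 is the imine carbon. It carries a double bond to nitrogen, the hydrogen H7, and a methylene carbon. That methylene carbon links C7 to C9, the methyl end of the chain, and H9 is a hydrogen of that methyl group. Nothing else sits on either reacting carbon.

The products are `N=[C:7]1C[CH2:9]1` and `[H][H]`. I count four bonds that change. C9-H9 breaks. C7-H7 breaks. H7-H9 forms. C9-C7 forms, and with the methylene carbon between them a ring of three carbons closes. The reacting atoms C7, H7, H9 and C9 make a ring of four atoms at the transition state.

What would one expect from the structures alone? The forecaster saw no group in the molecule that would assist the loss of the hydrogen molecule. The forecaster reasoned that H7 is bound firmly to its imine carbon, and that the methyl group has no activation. From this it expected a very high barrier. The forecaster judged the step to be strongly uphill, so it expected a late transition state. The forecaster mistakenly thought C9-H9 the weaker of the two bonds to hydrogen, though the imine's C7-H7 is the weaker one. It expected C9-H9 to stretch before H7-H9 builds up. The forecaster pictured two stages through a single saddle: the hydrogen molecule would be assembled in one stage, and the carbon ring would close in the next.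

Now I walk the path. I fix my conventions at once. For the energies, barriers are counted from the minimum at the reactant end of the path; unless something else is named they are given in electronic energy, in the gas phase, at B3LYP-D3(BJ)/def2-SVP. For the bonds, bond orders are Wiberg bond orders in the IAO basis.

I start at the reactant end of the stretch and look at all four contacts of the ring of four. There, 5% into the stretch of the path in which the bonds change, the electronic energy at B3LYP-D3(BJ)/def2-SVP in the gas phase stands at 42.9 kcal/mol above the minimum at the reactant end of the path; H7-H9 is 1.76 Å long (bond order 0.00), C9-C7 is 1.97 Å long (0.11), C9-H9 is 1.10 Å long (0.87), C7-H7 is 1.11 Å long (0.90).

Where is the top? The calculation puts it so: the transition state lies at 56% of the stretch of the path in which the bonds change. At that place the calculation gives a barrier of 120.5 kcal/mol in electronic energy above the minimum at the reactant end of the path at B3LYP-D3(BJ)/def2-SVP in the gas phase. On the same geometry the calculation gives a barrier of 122.0 kcal/mol in electronic energy above the minimum at the reactant end of the path at ωB97M-V/def2-TZVP//B3LYP-D3(BJ)/def2-SVP in the gas phase. On the height: the blind forecast of 97.0 kcal/mol for the barrier in electronic energy above the minimum at the reactant end of the path at B3LYP-D3(BJ)/def2-SVP in the gas phase came out 23.5 kcal/mol too low. On the position: the blind forecast that the transition state would be late does not hold: judged by how far the bond changes have come, the transition state is central.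

How far has each bond come at the top? For the methyl hydrogen, at the transition state, H7-H9 is less advanced than C9-H9. Against the ring bond, C9-H9 is further along than C9-C7 at the transition state. For the imine hydrogen, at the transition state, C7-H7 is further along than H7-H9.

Next I ask about the sequence along the whole path. On the sequence: the blind forecast that C9-H9 would change before H7-H9 along the path has the numbers leaning for it: they put C9-H9 ahead, though not by enough on every measure for a firm call. On the shape of the path: the forecast that the path would run in two stages does not hold: the path has a single stage.

I finish at the product end. What to look at there is the distance between the two hydrogens, the ring bond, and the two old bonds to hydrogen. In the calculation, 100% into the stretch of the path in which the bonds change, the electronic energy at B3LYP-D3(BJ)/def2-SVP in the gas phase stands at 79.5 kcal/mol above the minimum at the reactant end of the path; H7-H9 is 0.78 Å long (bond order 0.91), C9-C7 is 1.62 Å long (0.90), C9-H9 is 2.22 Å long (0.01), C7-H7 is 2.07 Å long (0.03).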